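`CC(C)[C:8](=[O:3])[Si:6](C)(C)C`

Si6-O3 is the bond to make and Si6-C8 the bond to break, with the atoms labelled as in `CC(C)[C:8](=[O:3])[Si:6](C)(C)C>>CC(C)[C:8][O:3][Si:6](C)(C)C`. The step drawn here, read from left to right, is a 1,2-shift of silicon from carbon to oxygen in an acylsilane.

The reactant is one small molecule with one carbonyl group, and nothing comes in from outside. Its carbonyl carbon, C8, carries three partners: O3 through a double bond, an isopropyl group through that group's central carbon, and the silicon atom Si6. Si6 carries three methyl groups as well, which with C8 gives it four bonds to carbon. O3 has the double bond to C8 and no other partner.

Reading the two sides as a bench chemist reads a scheme, I look for what stays put. The isopropyl group stays on C8, and its bonds are the same on both sides. The three methyl groups stay on Si6. No hydrogen changes place, neither side carries a formal charge, and both sides hold the same atoms. C8 and O3 stay joined on both sides, while Si6 has a different partner on each: C8 on the left, O3 on the right. In the same step C8-O3 drops to a single bond.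

What is new in the product is the Si6-O3 bond. O3 now bears two single bonds, one to C8 and one to Si6, and Si6 bears O3 and its three methyl groups. C8 bears the isopropyl group and O3 and nothing else: as drawn it has two bonds, where the reactant gave it a bond order count of four.

Counted from the reactant at its lowest located minimum: electronic energies, gas phase, geometries from B3LYP-D3(BJ)/def2-SVP throughout. The barrier of this step: 37.6 kcal/mol at B3LYP-D3(BJ)/def2-SVP; 30.2 kcal/mol at ωB97M-V/def2-TZVP; the move, -7.4 kcal/mol. That move has a median of -6.8 kcal/mol in its class (41 steps computed alike) and runs from -7.7 kcal/mol to -6.7 kcal/mol in eight of ten: this step lies inside that span. In eight of ten or more of these steps the class's median, added to the barrier at B3LYP-D3(BJ)/def2-SVP, gave the barrier at ωB97M-V/def2-TZVP to within 0.9 kcal/mol: on a next step of the class computed alike allow for that much. On this step itself 37.6 kcal/mol with the median added gives 30.8 kcal/mol, 0.6 kcal/mol from the 30.2 kcal/mol at ωB97M-V/def2-TZVP: within that allowance; with nothing added the two barriers lie 7.4 kcal/mol apart; this step is itself among the 41 steps counted.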